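`[CH:2]#[N+:5][NH-:3].C/[CH:6]=[CH:9]/C>>C[C@@H:6]1[CH:2]=[N:5][NH:3][C@H:9]1C`

`[CH:2]#[N+:5][NH-:3].CCOC(=O)/[CH:9]=[CH:6]/C>>CCOC(=O)[C@@H:9]1[NH:3][N:5]=[CH:2][C@H:6]1C`

Each of the two reactions drawn here, read from left to right, is a 1,3-dipolar cycloaddition of a nitrile imine to an alkene.

One group separates the two reactions: C9 of the alkene bears a methyl group in the methyl member and an ethoxycarbonyl group in the ethoxycarbonyl member. Everything else in the drawings is shared. The nitrile imine is the same molecule in both, a chain of three atoms in which C2 carries one hydrogen and a triple bond to N5, N5 carries the formal positive charge, and N3 carries one hydrogen and the formal negative charge. Its partner is a trans alkene with C6 and C9 as the doubly bonded carbons and a methyl group on C6. Two bonds form in both members, C2-C6 and N3-C9, and no bond is drawn as breaking. C6-C9 drops to a single bond, and C2-N5, triple in the reactant, stands double in the product. The changed group sits directly on a reacting atom: C9 is one end of the new bond N3-C9. Each product is a ring of five atoms, C2, N5, N3, C9 and C6, with a methyl group on C6 and the group of its member on C9. C6 and C9 are drawn as stereocentres in both products.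

The zero of both barriers is the separated molecules; both levels are asked on one set of geometries, optimised at B3LYP-D3(BJ)/def2-SVP; all barriers here are electronic energies in the gas phase; no lower barrier is named where the two lie within 1.0 kcal/mol.

At B3LYP-D3(BJ)/def2-SVP, the methyl member has a barrier of 6.6 kcal/mol and the ethoxycarbonyl member one of 2.3 kcal/mol, a gap of 4.3 kcal/mol with the ethoxycarbonyl member as the lower.

For the methyl member the barrier at B3LYP-D3(BJ)/def2-TZVP is 8.6 kcal/mol, for the ethoxycarbonyl member it is 4.8 kcal/mol; the gap is 3.8 kcal/mol, and the lower barrier is the ethoxycarbonyl member's.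

With the change of level the methyl member's barrier moves by +2.0 kcal/mol and the ethoxycarbonyl member's by +2.5 kcal/mol; the ethoxycarbonyl member's barrier less the methyl member's makes a gap of -4.3 kcal/mol before the change and of -3.8 kcal/mol after, a move of 0.5 kcal/mol.

Taking the counted pairs of the class together, 52 pairs of 65 reactions, a single barrier moves by a median of 2.4 kcal/mol, the gap of a pair by a median of 0.2 kcal/mol, signs left aside; eight of ten gaps keep within 0.4 kcal/mol; counted over the 33 pairs whose gap is called at B3LYP-D3(BJ)/def2-SVP: the same order at B3LYP-D3(BJ)/def2-TZVP in 31, the other order in none, too close to call in 2; the count holds this pair too.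

Should a further pair of this class come up, the gap at B3LYP-D3(BJ)/def2-TZVP is usually found within 0.4 kcal/mol of the gap at B3LYP-D3(BJ)/def2-SVP; a barrier by itself moves by 2.4 kcal/mol in the median, at least twice as far as a gap (0.2 kcal/mol); what is counted is how the change of level carries through a pair, not the error of either level.

The gap of this pair moves by 0.5 kcal/mol, which lies beyond the 0.4 kcal/mol of eight in ten; the ethoxycarbonyl member has the lower barrier at B3LYP-D3(BJ)/def2-SVP and at B3LYP-D3(BJ)/def2-TZVP alike: the order holds.

How often such an estimate holds was counted on some computed cases of the class; for further cases it may hold less often.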